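The question set is to follow this step from the reactant end to the product end, and to say where the transition state lies and in what sequence its bonds change: `C[C:9](C)=[CH:1]CC#N.C1CC1[C:2](=[O:6])[O:7][OH:5]>>C[C:9]1(C)[C@H:1](CC#N)[O:5]1.C1CC1[C:2]([OH:6])=[O:7]`. As drawn, from left to right, this step is an epoxidation of an alkene by a peracid (the Prilezhaev reaction).

The answer starts from the structures. On the alkene, C9 carries two methyl groups and no hydrogen; C1 carries one hydrogen and a methylene group, which in turn bears the cyano group. On the peracid, C2 carries the cyclopropyl group, the carbonyl oxygen O6 and the oxygen O7, and O7 is bonded to O5, the oxygen that holds H5. The cyclopropyl group and the cyano group stand unchanged on both sides of the arrow. Reading across the arrow, C9-O5 forms, C1-O5 forms and H5-O6 forms; O5-H5 breaks and O5-O7 breaks. O5 thus ends up bonded to both alkene carbons, and H5 ends up on O6. In the same step C9-C1 drops to a single bond, O7-C2 rises to a double bond and C2-O6 drops to a single bond.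

Now the path itself. The level is B3LYP-D3(BJ)/def2-SVP in the gas phase and the energies are given in electronic energy, unless something else is named; a barrier is counted from the complex of the two partners. By bond order is meant the Wiberg bond order in the IAO basis, by charge the IAO charge. The atom to watch is O5, with its distances to C9 and C1 and its bonds to H5 and O7. 23% into the stretch of the path in which the bonds change, the electronic energy at B3LYP-D3(BJ)/def2-SVP in the gas phase stands at 14.9 kcal/mol above the complex of the two partners; C9-O5 is 2.33 Å long (bond order 0.12), C1-O5 is 2.17 Å long (0.18), H5-O6 is 1.65 Å long (0.13), O5-H5 is 1.00 Å long (0.73), O5-O7 is 1.68 Å long (0.71).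

Where does the transition state lie? The transition state lies at 39% of the stretch of the path in which the bonds change. The several forming and breaking bonds have made 27% of their change in bond order at the transition state, on average: by that measure (under 40% early, over 60% late) it is early; where it lies on the way, in per cent of the stretch, is another measure. How high is the barrier? The calculation gives a 17.1 kcal/mol barrier in electronic energy above the complex of the two partners at B3LYP-D3(BJ)/def2-SVP in the gas phase. Beside it stands a 26.4 kcal/mol barrier in electronic energy above the complex of the two partners at ωB97M-V/def2-TZVP//B3LYP-D3(BJ)/def2-SVP in the gas phase. Which bonds are further along at the transition state, O5-O7 or O5-H5, and C1-O5 or H5-O6? O5-O7 is further along than O5-H5 at the transition state, and C1-O5 is further along than H5-O6 at the transition state.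

Do the bonds change together or one after the other? Along the path O5-H5 lags behind O5-O7, and along the path C1-O5 changes before H5-O6. Along the path H5-O6 and O5-H5 change together. Along the path the bonds change in one stage. Which of the two new bonds to O5 changes ahead of the other, C1-O5 or C9-O5? Along the path C9-O5 lags behind C1-O5. C1-O5 reaches half of its change at 50% of the stretch of the path in which the bonds change, and C9-O5 reaches half of its change at 65% of that stretch.

The atoms to watch next are H5, between O5 and O6, and O7. 97% into the stretch of the path in which the bonds change, the electronic energy at B3LYP-D3(BJ)/def2-SVP in the gas phase stands at 26.8 kcal/mol below the complex of the two partners; C9-O5 is 1.74 Å long (bond order 0.73), C1-O5 is 1.48 Å long (0.91), H5-O6 is 1.01 Å long (0.69), O5-H5 is 1.58 Å long (0.17), O5-O7 is 2.32 Å long (0.02). At 97% of that stretch the path is not yet at its end: the energy there lies 30.6 kcal/mol above the minimum at the product end of the path. The step as drawn has a -57.4 kcal/mol reaction energy in electronic energy between the minima at the two ends of the path at B3LYP-D3(BJ)/def2-SVP in the gas phase.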